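`COC(=O)[C:4]#[N+:5][N-:7]C.CO[C:9]#[C:2]C`

Let us draw the ring of five atoms in which the bonds change: going around the board we have C4, N5, N7, C9 and C2, and C2 meets C4 again to close it. The reaction as drawn is `COC(=O)[C:4]#[N+:5][N-:7]C.CO[C:9]#[C:2]C>>COC(=O)[c:4]1[n:5][n:7](C)[c:9](OC)[c:2]1C`. As drawn, from left to right, this step is a 1,3-dipolar cycloaddition of a nitrile imine to an alkyne.

On the left stand two molecules. In the nitrile imine `C[N-:7][N+:5]#[C:4]C(=O)OC`, C4 carries the ester group and is joined by a triple bond to N5. N5 bears the formal positive charge, and its neighbour N7 bears the formal negative charge and a methyl group. In the alkyne `C[C:2]#[C:9]OC`, C9 carries the methoxy group, C2 carries a methyl group, and a triple bond joins these two carbons. On the right all five atoms stand in one ring. Reading around it, C4 is bonded to N5 and C2, and N7 is bonded to N5 and C9. The ester group is still on C4, the methyl group on N7, the methoxy group on C9 and the other methyl group on C2. Two bonds form: C4-C2 and N7-C9. C4-N5 and C2-C9 are drawn as triple bonds on the left and are ring bonds on the right.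

Two conventions go on the board now. The level is B3LYP-D3(BJ)/def2-SVP in the gas phase, the energies are given in electronic energy and a barrier is counted from the complex of the two partners, unless something else is named. Also, by bond order is meant the Wiberg bond order in the IAO basis.

Our eyes go to two pairs of atoms, C4 with C2 and N7 with C9. The point at 2% of the stretch of the path in which the bonds change has an electronic energy at B3LYP-D3(BJ)/def2-SVP in the gas phase of 9.2 kcal/mol above the complex of the two partners, with 2.50 Å for C4-C2 (bond order 0.10), 2.80 Å for N7-C9 (0.05).

Where along this stretch does the transition state lie? The transition state comes at 15% of the stretch of the path in which the bonds change. How far have the bond changes come there? Judged by how far the bond changes have come at the transition state, 14% on average (under 40% early, over 60% late), the transition state is early; the per cent of the stretch says where it lies on the way, which is another measure. And how high is that saddle point? The climb comes out as an 11.1 kcal/mol barrier above the complex of the two partners, in electronic energy at B3LYP-D3(BJ)/def2-SVP in the gas phase. Beside it stands a 13.6 kcal/mol barrier above the complex of the two partners, in electronic energy at ωB97M-V/def2-TZVP//B3LYP-D3(BJ)/def2-SVP in the gas phase.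

Now the two new bonds, C4-C2 and N7-C9. Do they form together or one after the other? Along the path N7-C9 lags behind C4-C2. At which places on the stretch is each of them half changed? C4-C2 is half changed at 36% of the stretch of the path in which the bonds change, and N7-C9 is half changed at 64% of that stretch. Along the path the bonds change in one stage.

We return to the same two pairs of atoms, C4 with C2 and N7 with C9. The point at 75% of the stretch of the path in which the bonds change has an electronic energy at B3LYP-D3(BJ)/def2-SVP in the gas phase of 50.1 kcal/mol below the complex of the two partners, with 1.49 Å for C4-C2 (bond order 1.09), 1.89 Å for N7-C9 (0.76). The path goes on beyond the point at 75% of that stretch: the energy there is still 61.5 kcal/mol above the minimum at the product end of the path. For this step we write down a reaction energy of -111.6 kcal/mol between the minima at the two ends of the path, in electronic energy at B3LYP-D3(BJ)/def2-SVP in the gas phase.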